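`O=C(O)c1ccc(-n2c[c:9](/[CH:1]=N/Nc3ccc(F)cc3)[c:3](-[c:7]3[cH:2]cc(F)c[c:6]3[F:8])[n:5]2)cc1`

Starting at the carboxylic acid, the drawing runs through a para-substituted benzene ring to a nitrogen of the pyrazole. Around that five-membered ring, C9 carries the hydrazone carbon with its H1, and the hydrazone chain ends in a para-fluorophenyl ring. C9 is bonded to C3, and C3 is bonded to N5. C3 also holds the difluorophenyl ring through C7, and the bond C7-C3 is the moving part. The motion is the passage of two joined aromatic rings through one plane. Of the four atoms beside the axis, C9 bears an alkene or imine carbon, N5 is bare, C6 bears a fluorine and C2 bears a hydrogen.

The forecaster, seeing only the drawing, placed F8 beside the bare N5 in the flat form and judged that no real clash arose there, leaving only a mild cost from repelling lone pairs. On the other side it saw H2 pressing against the hydrazone carbon and H1, and it took this as the larger penalty, eased by the outward splay of the exterior angles of the pyrazole but little relieved by bending of the hydrazone. It counted the conjugation gained between the rings on flattening as a partial offset. It kept the hydrazone roughly conjugated with the pyrazole and treated the benzoic acid end and the fluorophenyl hydrazine end as spectators. Weighing conjugation against both contacts, it settled on a clearly twisted start. It then anticipated a modest barrier, the crowding being real but confined to a hydrogen and a small fluorine.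

All of this is for the gas phase, in electronic energy, with barriers taken from the minimum where the turn starts. The numbers come from OrbMol v2, a neural network potential that learned from ωB97M-V/def2-TZVPD calculations; only one starting conformer was followed. The difluorophenyl ring crosses a 4.9 kcal/mol barrier. 0.2 kcal/mol parts the two ends, which count as level. The path keeps every bond of the drawing intact. At the saddle point C6 faces N5 and C2 faces C9. At the saddle point the dihedral angle C6-C7-C3-C9 comes to -169°. The angle between the two ring planes reads 9° at the saddle point, against about 50° at the start and about 55° at the end. The contacts on either side of the ring come next. F8···N5 closes to 2.62 Å at the saddle point. H2···H1 at 1.94 Å is the closest contact on its side at the saddle point. The bond itself and its neighbouring angle complete the geometry. C7-C3 goes from 1.47 Å at the start to 1.48 Å at the saddle point and to 1.47 Å at the end. The angle C2-C7-C3 moves from 121° through 122° at the saddle point to 121°. The other way through the plane, with C6 facing C9, was not computed.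

The forecast can now be set against these results. For the barrier the guess was 4.0 kcal/mol, 0.9 kcal/mol too low. On the twist at the start the forecaster said 45°, which is about 5° too narrow.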